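Let us put the drawing on the board: `CC(C)/[CH:3]=[S+:4]/[O-:7].Fc1cccc([CH:1]=[CH2:5])c1>>CC(C)[C@H:3]1[S:4][O:7][C@H:1](c2cccc(F)c2)[CH2:5]1`. The forecaster thought of the left-hand molecule as a three-atom unit with C3 at one end and O7 at the other, and it reasoned that the vinyl group would supply the other two carbons. As drawn, from left to right, this step is a 1,3-dipolar cycloaddition of a sulfine (a thiocarbonyl oxide) to an alkene. Partner A is `CC(C)/[CH:3]=[S+:4]/[O-:7]`, which bears C3, S4 and O7, and partner B is `[CH2:5]=[CH:1]c1cccc(F)c1`, which bears C1 and C5.

Let us read the drawing slowly, as anyone at this board can. In partner A, C3 carries the isopropyl group and one hydrogen and is drawn double to S4. S4 bears the formal positive charge, and O7 bears the formal negative one. In partner B, the vinyl group sits on a benzene ring with the fluorine meta to it; C1 is the vinyl carbon on the ring and C5 is the methylene end. On the product side we have a five-membered ring, running C3, S4, O7, C1, C5 and back to C3. So two bonds form, C3-C5 and O7-C1. C3-S4 drops to a single bond, and so does C5-C1, and the formal charges are gone from the drawing.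

What would someone with only this drawing make of those bonds? The forecaster reasoned that C3 would be the electrophilic end through its bond to the positively charged sulfur. It expected the electron density of the alkene to sit more on C5, and it thought that C1 could stabilize developing positive charge through the aryl ring. The forecaster concluded that C3-C5 would form ahead of O7-C1, with the first fairly advanced and the second still long. It assumed that neither partner would be strongly activated, and it concluded that the transition state would be early. The forecaster argued that an unactivated aryl alkene would ask a fair electronic price for this step. It expected the loss of translational and rotational freedom to add an entropic penalty on top, and it judged that the free-energy barrier would carry both costs.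

Now we go to the calculation. The saddle point on this path has a single imaginary frequency of 359i cm-1, and the path has a single stage. The transition state is the exo one, and its reacting atoms form a ring of five atoms.

We begin with the carbon-carbon contact, where the calculation pairs C3-C5 at 1.53 Å at the product end of the path with C3-C5 at 2.08 Å at the transition state. The forecast of 2.20 Å for C3-C5 came out 0.12 Å too long, which counts as a hit. For the oxygen end of the ring we have O7-C1 at 1.42 Å at the product end of the path and O7-C1 at 2.40 Å at the transition state. The forecast of 2.50 Å for O7-C1 came out 0.10 Å too long, which counts as a hit.

We want a second ruler here. Charges are IAO charges and bond orders are Wiberg bond orders in the IAO basis, at B3LYP-D3(BJ)/def2-SVP. We write down C3-C5 with a bond order of 0.46 at the transition state and O7-C1 with a bond order of 0.23. The bonds inside the partners carry C3-S4 with a bond order of 1.26, C5-C1 with a bond order of 1.47 and S4-O7 with a bond order of 1.17. Back on the forming bonds, C3-C5 stands at 46% of its change in bond order, and O7-C1 stands at 24% of its change in bond order. The two forming bonds have made 35% of their change in bond order on average, and the board also gets a synchronicity of 0.68 at the transition state. The blind forecast that the transition state would be early holds: this is an early transition state. On the sequence, at the transition state, C3-C5 is further along than O7-C1, and along the path C3-C5 changes before O7-C1. Of the stretching of the two forming bonds in the imaginary mode, C3-C5 makes up 79%, and of the stretching of the two forming bonds in the imaginary mode, O7-C1 makes up 21%.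

Which way does charge travel between the two molecules? Partner B has given up 0.09 e of charge at the transition state, and partner A has taken up 0.09 e of charge at the transition state. We add the frontier orbitals to the board. The gap from the HOMO of partner B to the LUMO of partner A at B3LYP-D3(BJ)/def2-SVP, 4.6 eV, is smaller than the gap from the HOMO of partner A to the LUMO of partner B at B3LYP-D3(BJ)/def2-SVP, 5.3 eV.

That leaves the energies, the final column on our board. The level is B3LYP-D3(BJ)/def2-TZVP//B3LYP-D3(BJ)/def2-SVP in the gas phase and the energies are given in free energy (harmonic, 1 M), unless something else is named; a barrier is counted from the separated molecules. Between the two sides of the arrow the calculation places a -9.2 kcal/mol reaction energy in free energy (harmonic, 1 M) between the separate, relaxed molecules of the two sides at B3LYP-D3(BJ)/def2-TZVP//B3LYP-D3(BJ)/def2-SVP in the gas phase. Then comes the cost of reaching the saddle point, which we split into its parts. The electronic distortion energy of partner B at B3LYP-D3(BJ)/def2-SVP in the gas phase, 6.7 kcal/mol, is smaller than that of partner A, 14.0 kcal/mol. The 14.0 kcal/mol of electronic energy to distort partner A, the 6.7 kcal/mol of electronic energy to distort partner B and the electronic interaction energy of -14.6 kcal/mol between them add up to the barrier of 6.1 kcal/mol in electronic energy above the separated molecules at B3LYP-D3(BJ)/def2-SVP in the gas phase. Now the figure we came for: the step has a barrier of 26.3 kcal/mol in free energy (harmonic, 1 M) above the separated molecules at B3LYP-D3(BJ)/def2-TZVP//B3LYP-D3(BJ)/def2-SVP in the gas phase. The blind forecast of 25.0 kcal/mol for the barrier in free energy (harmonic, 1 M) above the separated molecules at B3LYP-D3(BJ)/def2-TZVP//B3LYP-D3(BJ)/def2-SVP in the gas phase came out 1.3 kcal/mol too low, which counts as a hit.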